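Which number is "the barrier" of this step, when one saddle point can be quoted as several?

Two bonds have to be made in `CC(=O)[CH:3]=[N+:9]=[N-:1].C/[N:4]=[CH:2]/CC(F)F>>CC(=O)[C@H:3]1[N:9]=[N:1][N:4](C)[C@H:2]1CC(F)F`: C3-C2 and N1-N4. Alongside them, C3-N9 drops to a single bond and C2-N4 drops to a single bond. Look at what each molecule brings. One has C3 joined to N9 and N9 joined to N1, with an acetyl group on C3 and formal charges on N9 and N1. The other has C2 double-bonded to N4, with a methyl group on N4 and a difluoroethyl chain on C2. The product carries a ring of five atoms, C3, N9, N1, N4 and C2, and neither N9 nor N1 has a formal charge there.

As drawn, from left to right, this step is a 1,3-dipolar cycloaddition of a diazo compound to an imine.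

So the structures tell us what happens, and the questions that remain are about energy. How high is the saddle point? Does that height change with the method, on the same structures? What does a surrounding medium do to it? And where does the step end? A barrier is a difference between two energies, so any value for it has to come with its terms.

Energies are given in electronic energy at ωB97M-V/def2-TZVP//B3LYP-D3(BJ)/def2-SVP in the gas phase, unless something else is named, and a barrier is counted from the separated molecules.

On those terms, the calculation arrives at a barrier in electronic energy above the separated molecules at ωB97M-V/def2-TZVP//B3LYP-D3(BJ)/def2-SVP in the gas phase that comes to 23.9 kcal/mol.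

Now hold the structures and vary the method. Keeping the structures of the saddle point and of the minima on both sides as B3LYP-D3(BJ)/def2-SVP gave them, the barrier in electronic energy above the separated molecules in the gas phase is 20.5 kcal/mol at B3LYP-D3(BJ)/def2-SVP, 19.5 kcal/mol at PBE0-D3(BJ)/def2-SVP, 26.2 kcal/mol at ωB97X-D/def2-TZVP and 23.9 kcal/mol at ωB97M-V/def2-TZVP.

Set one of those beside the geometry's own method, and going from B3LYP-D3(BJ)/def2-SVP to ωB97X-D/def2-TZVP//B3LYP-D3(BJ)/def2-SVP, in electronic energy in the gas phase, raises the barrier, counted from the separated molecules, by 5.7 kcal/mol.

Last comes the surrounding medium, treated as a continuum around the molecules. Going from the gas phase to a conductor-like polarizable continuum model of acetonitrile at B3LYP-D3(BJ)/def2-SVP, in electronic energy, moves the barrier, counted from the separated molecules, by 0.7 kcal/mol, which counts as about the same. In the second model of that solvent, going from the gas phase to the SMD (solvation model based on density) continuum model of acetonitrile at B3LYP-D3(BJ)/def2-SVP, in electronic energy, moves the barrier, counted from the separated molecules, by 0.3 kcal/mol, which counts as about the same.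

Now the other solvent. Going from the gas phase to a conductor-like polarizable continuum model of toluene at B3LYP-D3(BJ)/def2-SVP, in electronic energy, moves the barrier, counted from the separated molecules, by 0.4 kcal/mol, which counts as about the same. Its second model completes the series: going from the gas phase to the SMD (solvation model based on density) continuum model of toluene at B3LYP-D3(BJ)/def2-SVP, in electronic energy, moves the barrier, counted from the separated molecules, by 0.4 kcal/mol, which counts as about the same.

That leaves the far end of the path, the ring itself.

The step has a reaction energy of -7.1 kcal/mol in electronic energy between the minima at the two ends of the path at B3LYP-D3(BJ)/def2-SVP in the gas phase.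

The step also has a reaction energy of -10.3 kcal/mol in electronic energy between the minima at the two ends of the path at ωB97M-V/def2-TZVP//B3LYP-D3(BJ)/def2-SVP in the gas phase.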